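`O=c1o[cH:8][cH:9][cH:2][cH:4]1.CC/[CH:3]=[CH:6]/[N+](=O)[O-]>>CC[C@H:3]1[C@H:8]2OC(=O)[C@H:4]([CH:2]=[CH:9]2)[C@@H:6]1[N+](=O)[O-]`

`O=c1o[cH:8][cH:9][cH:2][cH:4]1.O=[N+]([O-])/[CH:6]=[CH:3]/C(F)(F)F>>O=C1O[C@@H:8]2[CH:9]=[CH:2][C@H:4]1[C@@H:6]([N+](=O)[O-])[C@@H:3]2C(F)(F)F`

Each of the two reactions drawn here, read from left to right, is a Diels-Alder reaction of a 2-pyrone with an alkene.

In both the ethyl member and the trifluoromethyl member, the pyrone is the same molecule: a six-membered ring of five carbons and one oxygen, with a carbonyl carbon bonded to that oxygen. C8 is bonded to the ring oxygen and C4 to the carbonyl carbon. The four carbons C4, C2, C9 and C8 make up the diene, with one double bond between C4 and C2 and another between C9 and C8. The partner in each member is an open-chain alkene with its double bond between C3 and C6 and a nitro group on C6. The bond changes are also the same in both members. C4-C6 forms and C8-C3 forms, and no bond breaks. C6-C3 drops to a single bond, C4-C2 drops to a single bond, C9-C8 drops to a single bond, and C2-C9 rises to a double bond. The one group that differs stands on C3: an ethyl group in the ethyl member, a trifluoromethyl group in the trifluoromethyl member. It therefore sits directly on an atom that gains a bond. Each product is a bridged bicyclic lactone. C8 and C4 are its bridgeheads, linked by three bridges: the ring oxygen with the carbonyl carbon, C9 with C2, and C3 with C6.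

The geometries come from the gas phase for both media; the numbers compared are electronic energies at B3LYP-D3(BJ)/def2-SVP; the two barriers have the same kind of zero: the separated molecules; at 1.0 kcal/mol or less a gap counts as too close to call.

In the gas phase the barrier is 14.1 kcal/mol for the ethyl member and 10.3 kcal/mol for the trifluoromethyl member, a gap of 3.8 kcal/mol with the trifluoromethyl member as the lower.

For the ethyl member the barrier in a conductor-like polarizable continuum model of acetonitrile is 15.6 kcal/mol, for the trifluoromethyl member it is 11.2 kcal/mol: the trifluoromethyl member has the lower barrier, by 4.4 kcal/mol.

With the change of medium the ethyl member's barrier moves by +1.5 kcal/mol and the trifluoromethyl member's by +0.9 kcal/mol: the gap (the trifluoromethyl member's barrier less the ethyl member's) goes from -3.8 kcal/mol to -4.4 kcal/mol and so moves by 0.6 kcal/mol.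

For the 178 pairs counted in this class, which 125 reactions make up, a barrier's move has a median size of 0.6 kcal/mol, a gap's move one of 0.7 kcal/mol, and eight of ten gaps move by no more than 1.2 kcal/mol; counted over the 128 pairs whose gap is called in the gas phase: the same order in the conductor-like model of acetonitrile in 111, the other order in none, too close to call in 17; this pair is among those counted.

As for a further pair of this class, the gap in the conductor-like model of acetonitrile is usually found within 1.2 kcal/mol of the gap in the gas phase; the barriers themselves move no further in this class: 0.6 kcal/mol in the median against 0.7 kcal/mol; none of these numbers says how accurate the continuum model is.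

Worked on this pair: a move of 0.6 kcal/mol, within the allowance of 1.2 kcal/mol; and the order stands: the lower barrier is the trifluoromethyl member's in the gas phase and in the conductor-like model of acetonitrile.

How often such an estimate holds was counted on some computed cases of the class; for further cases it may hold less often.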